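`CCCC[c:5]1[n:7][n:6][n:1](C)[n:2]1>>CCCC[C:5]#[N+:2][N-:1]C.[N:7]#[N:6]`
`COC(=O)CC[c:5]1[n:7][n:6][n:1](C)[n:2]1>>COC(=O)CC[C:5]#[N+:2][N-:1]C.[N:7]#[N:6]`

The pair shown is made of two reactions of a single class: each time, from left to right as drawn, a loss of dinitrogen from a 2-substituted tetrazole to a nitrile imine.

Single change between the two structures: a propyl group in the propyl member, a (methoxycarbonyl)methyl group in the (methoxycarbonyl)methyl member. Left-hand side, in each member: one molecule, a five-membered ring of one carbon and four nitrogens. Going round it: C5, N7, N6, N1, N2, with a methyl group on N1 and a methylene group on C5. The changed group hangs on that methylene. Right-hand side, in each member: two molecules. One is dinitrogen, made of N6 and N7. The other is an open chain in which C5 is bonded to N2 and N2 to N1, with a formal plus charge on N2 and a formal minus charge on N1. Gone on the right: C5-N7 and N1-N6, the two bonds that break, and with them the ring. New on the right: a triple bond C5-N2 and a triple bond N6-N7, each of them a ring bond on the left. On each side the changed group is one atom removed from C5: the methylene stands between the two.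

Reaction energies are ranked with their signs, the more negative being the lower, and not ranked at 1.0 kcal/mol or less apart; only the medium changes; the reaction energies stay electronic and at B3LYP-D3(BJ)/def2-SVP; both reaction energies are defined alike: the difference between the separate, relaxed molecules of the two sides, with the left-hand side subtracted; the same structures, those optimised in the gas phase, are used in both media. Taken in the gas phase, the reaction energy is 27.4 kcal/mol in the propyl member's case and 28.2 kcal/mol in the (methoxycarbonyl)methyl member's: too close to call, the difference being 0.8 kcal/mol. The propyl member's reaction energy in a conductor-like polarizable continuum model of acetonitrile amounts to 29.8 kcal/mol, the (methoxycarbonyl)methyl member's to 30.9 kcal/mol; the propyl member's reaction energy is the lower of the two, by 1.1 kcal/mol. Run the (methoxycarbonyl)methyl member's reaction forwards and the propyl member's backwards, on paper: the energy of that exchange is the (methoxycarbonyl)methyl member's reaction energy less the propyl member's. The step from the gas phase to the conductor-like model of acetonitrile changes the reaction energy of the propyl member by +2.4 kcal/mol and that of the (methoxycarbonyl)methyl member by +2.7 kcal/mol; the difference was +0.8 kcal/mol and becomes +1.1 kcal/mol: a change of 0.3 kcal/mol. The count for this class covers 46 pairs built from 46 reactions: the median sizes are 2.2 kcal/mol for the shift of a reaction energy and 0.6 kcal/mol for the change of a difference; in eight pairs out of ten the change stays at 1.6 kcal/mol or less; a lower member is named in the gas phase in 29 pairs; in the conductor-like model of acetonitrile that member stays lower in 23, gives way in none, and the call is too close in 6; the pairs counted for the class include this pair. If a further pair from the class is to be judged, no correction is applied: the difference in the gas phase is taken over in the conductor-like model of acetonitrile, and eight times out of ten that misses by 1.6 kcal/mol or less; in 23 of the 29 ranked pairs the lower member stays the same; a difference changes by 0.6 kcal/mol in the median, a reaction energy on its own shifts by 2.2 kcal/mol: at least twice as much; agreement between the two settings is counted; the accuracy of the continuum model is a separate matter. In this pair the difference changes by 0.3 kcal/mol, within the rule's 1.6 kcal/mol; no ranking can be given in the gas phase; in the conductor-like model of acetonitrile the propyl member is the lower.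

How often such an estimate holds was counted on some computed cases of the class; for further cases it may hold less often.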